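`CC(C)C[C:3](=[CH2:6])[CH2:8][O:4][C:7](C)=[S:9]`

The ring in which the bonds change holds six atoms, O4, C8, C3, C6, S9 and C7, in the reaction `CC(C)C[C:3](=[CH2:6])[CH2:8][O:4][C:7](C)=[S:9]>>CC(C)C[C:3]([CH2:6][S:9][C:7](C)=[O:4])=[CH2:8]`. In the reactant, C7 carries a methyl group, a double bond to S9 and a single bond to O4. O4 is joined to C8, and C3 carries a double bond to C6 along with an isobutyl group. Across the ring, S9 and C6 are the two ends that must meet, and O4-C8 is the bond that must go. So S9-C6 forms and O4-C8 breaks. C7-O4 rises to a double bond while S9-C7 drops to a single bond. In the same step, C8-C3 rises to a double bond and C3-C6 drops to a single bond. As drawn, from left to right, this step is a concerted [3,3] rearrangement of an O-allylic thiono compound to the S-allylic thiolo compound. The transition state of this step has the chair shape.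

How high is the barrier of this step? How far does that height move when the level changes and the geometries stay fixed? What does a continuum solvent do to it? And where does the step lead?

Read every energy as electronic energy at ωB97M-V/def2-TZVP on geometries from B3LYP-D3(BJ)/def2-SVP in the gas phase unless the sentence names something else, and every barrier as measured from the reactant at its lowest located minimum. On that footing the step carries a 35.4 kcal/mol barrier at ωB97M-V/def2-TZVP//B3LYP-D3(BJ)/def2-SVP in the gas phase, in electronic energy, above the reactant at its lowest located minimum.

Other levels can now act on the very same structures. With the saddle point and the minima on both sides kept as optimised at B3LYP-D3(BJ)/def2-SVP, the barrier in electronic energy above the reactant at its lowest located minimum in the gas phase comes to 30.3 kcal/mol at B3LYP-D3(BJ)/def2-SVP, 36.2 kcal/mol at M06-2X/def2-TZVP, 32.3 kcal/mol at PBE0-D3(BJ)/def2-TZVP, 35.0 kcal/mol at ωB97X-D/6-311+G(d,p) and 35.4 kcal/mol at ωB97M-V/def2-TZVP. Each can be set against the level that produced the geometries. Beginning with the hybrid functional carrying the same dispersion correction, going from B3LYP-D3(BJ)/def2-SVP to PBE0-D3(BJ)/def2-TZVP//B3LYP-D3(BJ)/def2-SVP, in electronic energy in the gas phase, raises the barrier, counted from the reactant at its lowest located minimum, by 2.0 kcal/mol. Next, going from B3LYP-D3(BJ)/def2-SVP to ωB97X-D/6-311+G(d,p)//B3LYP-D3(BJ)/def2-SVP, in electronic energy in the gas phase, raises the barrier, counted from the reactant at its lowest located minimum, by 4.7 kcal/mol. Then, going from B3LYP-D3(BJ)/def2-SVP to M06-2X/def2-TZVP//B3LYP-D3(BJ)/def2-SVP, in electronic energy in the gas phase, raises the barrier, counted from the reactant at its lowest located minimum, by 5.9 kcal/mol.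

The continuum models come last, two for each of two solvents. At B3LYP-D3(BJ)/def2-SVP, in electronic energy, a conductor-like polarizable continuum model of toluene in place of the gas phase lowers the barrier, counted from the reactant at its lowest located minimum, by 1.1 kcal/mol, and at B3LYP-D3(BJ)/def2-SVP, in electronic energy, the SMD (solvation model based on density) continuum model of toluene in place of the gas phase moves the barrier, counted from the reactant at its lowest located minimum, by 0.9 kcal/mol, which counts as about the same. For the second solvent, at B3LYP-D3(BJ)/def2-SVP, in electronic energy, a conductor-like polarizable continuum model of acetonitrile in place of the gas phase lowers the barrier, counted from the reactant at its lowest located minimum, by 2.2 kcal/mol, and at B3LYP-D3(BJ)/def2-SVP, in electronic energy, the SMD (solvation model based on density) continuum model of acetonitrile in place of the gas phase lowers the barrier, counted from the reactant at its lowest located minimum, by 1.9 kcal/mol.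

The path ends at the product `C=C(CSC(C)=O)CC(C)C`. The step has a reaction energy of -13.6 kcal/mol at B3LYP-D3(BJ)/def2-SVP in the gas phase, in electronic energy, between the minima at the two ends of the path. It shows a reaction energy of -14.6 kcal/mol at ωB97M-V/def2-TZVP//B3LYP-D3(BJ)/def2-SVP in the gas phase, in electronic energy, between the minima at the two ends of the path.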